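A: The forecaster could see the structures, the bonds that change, the level and the medium, and it could see no number of the calculation. Here is the step as drawn: `c1c(Sc2cc3OCCc3c[c:2]2[O-:7])cccc1.C[CH2:1][Br:5]>>C1Oc2c(c[c:2]([O:7][CH2:1]C)c(c2)Sc2ccccc2)C1.[Br-:5]`.

B: What can be read straight off the drawing?

A: What happens here is a halide displacement at carbon by an aryloxide. O7 is bonded to the ring carbon C2 and bears the formal negative charge. A phenylthio group stands on the neighbouring ring carbon, and a fused five-membered ring holds a second oxygen. C1 is the methylene carbon of the bromoethane, bonded to Br5 and to a methyl group. O7-C1 forms and C1-Br5 breaks, giving bromide.

B: How did the forecaster read the oxygen?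

A: It reasoned that the charge would spread into the ring and weaken O7 as a nucleophile. It thought the phenylthio group would stabilise that charge further. The forecaster judged that the ring oxygen would give only a small push. It concluded that O7 would be a moderate nucleophile.

B: And the carbon under attack?

A: The forecaster pictured a backside attack at C1. The forecaster reasoned that the methyl group on C1 would hinder that approach slightly and raise the barrier. The forecaster concluded that these effects would fix one value for the barrier.

B: What did it reason about the lengths?

A: The forecaster argued that a strong carbon-oxygen bond would replace a weak one to bromine. It expected C1-Br5 to be stretched at the saddle point, and it expected O7-C1 to be long there.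

B: Then the calculation. How high does the barrier lie?

A: For the energies, gas-phase free energy (low modes treated after Grimme, 298 K, 1 atm) is meant, counted from the complex of the two partners, if nothing else is said. A neural network potential named OrbMol v2 produced the energies and geometries. The calculation returns a 15.9 kcal/mol barrier. The blind guess of 17.0 kcal/mol for the barrier came out 1.1 kcal/mol too high. The barrier belongs to a single initial conformer.

B: What does the saddle point look like around C1?

A: The computed structure has an angle O7-C1-Br5 of 166° in the transition structure.

B: How far have the bonds changed there?

A: GFN2-xTB supplied both the charges and the Wiberg bond orders. The saddle point carries an O7-C1 bond order of 0.29 at the saddle point, a C1-Br5 bond order of 0.53 and an O7-C2 bond order of 1.33.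

B: How do the two partners stand in charge?

A: The substrate has given up charge at the transition state, and the bromoethane has taken up charge at the transition state.

B: Now the lengths, the forming bond for a start.

A: The forming bond shows O7-C1 at 1.44 Å in the path's last minimum and an O7-C1 distance of 2.09 Å at the saddle point. The forecast of 2.02 Å for O7-C1 came out 0.07 Å too short.

B: And the breaking bond?

A: The breaking bond has C1-Br5 of length 1.98 Å in the path's first minimum and a C1-Br5 distance of 2.44 Å in the transition state. The guess of 2.36 Å for C1-Br5 turned out 0.08 Å too short. The potential stands in for ωB97M-V/def2-TZVPD.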